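Question: for the rearrangement of `[H]/N=C(/C#N)OC=O` into `N=C=C=NOC=O`, how high is the barrier, and how does that number move when the level of theory is changed?

Answer. The bonds to be made and broken come from the labelled reaction, `[H]/N=[C:4](/[C:5]#[N:9])[O:8][CH:3]=[O:2]>>N=[C:4]=[C:5]=[N:9][O:2][CH:3]=[O:8]`. O2-N9 forms, joining the formyl oxygen to the nitrogen of the cyano group. C4-O8 breaks, which frees the imine carbon from the ester oxygen. The other bonds along the chain adjust in the same step. C5-N9, drawn triple in the reactant, drops to a double bond. C4-C5, drawn single, rises to a double bond. Inside the formate unit the two oxygens exchange their roles: O8-C3 rises to a double bond, and C3-O2 drops to a single bond. The formyloxy group thus leaves C4 through one oxygen and arrives at N9 through the other. At the saddle point the reacting atoms O2, C3, O8, C4, C5 and N9 form a ring of six atoms.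

The saddle point and the minima on both sides of it were optimised at B3LYP-D3(BJ)/def2-SVP; each further level is a single point on those geometries. Two things are open. What barrier does each level give? By how much does each of the others depart from the geometry's own level?

An energy needs its convention: unless something else is named, an energy here is an electronic energy at B3LYP-D3(BJ)/def2-SVP in the gas phase, and a barrier is counted from the minimum at the reactant end of the path.

Now the barriers. The calculation finds that on the geometries optimised at B3LYP-D3(BJ)/def2-SVP, the saddle point's and those of the minima on both sides, the barrier in electronic energy above the minimum at the reactant end of the path in the gas phase comes to 74.4 kcal/mol at B3LYP/def2-SVP, 85.0 kcal/mol at M06-2X/def2-TZVP, 83.5 kcal/mol at ωB97M-V/def2-TZVP and 74.4 kcal/mol at B3LYP-D3(BJ)/def2-SVP.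

The reaction energies are taken in the same order of levels. With the dispersion term left out, the calculation gives a reaction energy of 68.9 kcal/mol in electronic energy between the minima at the two ends of the path at B3LYP/def2-SVP//B3LYP-D3(BJ)/def2-SVP in the gas phase. The geometry's own level gives a reaction energy of 69.5 kcal/mol in electronic energy between the minima at the two ends of the path at B3LYP-D3(BJ)/def2-SVP in the gas phase. Next comes a reaction energy of 74.9 kcal/mol in electronic energy between the minima at the two ends of the path at M06-2X/def2-TZVP//B3LYP-D3(BJ)/def2-SVP in the gas phase. The remaining functional gives a reaction energy of 75.2 kcal/mol in electronic energy between the minima at the two ends of the path at ωB97M-V/def2-TZVP//B3LYP-D3(BJ)/def2-SVP in the gas phase.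

Then the shifts of the barrier. As for the dispersion term, at B3LYP-D3(BJ)/def2-SVP, in electronic energy, the D3(BJ) dispersion term moves the barrier, counted from the minimum at the reactant end of the path, by 0.0 kcal/mol, which counts as about the same. For the second functional, the calculation finds that going from B3LYP-D3(BJ)/def2-SVP to M06-2X/def2-TZVP//B3LYP-D3(BJ)/def2-SVP, in electronic energy in the gas phase, raises the barrier, counted from the minimum at the reactant end of the path, by 10.6 kcal/mol. For the third, going from B3LYP-D3(BJ)/def2-SVP to ωB97M-V/def2-TZVP//B3LYP-D3(BJ)/def2-SVP, in electronic energy in the gas phase, raises the barrier, counted from the minimum at the reactant end of the path, by 9.1 kcal/mol.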